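All four paths start from the same two molecules, the dipole `CC/[CH:5]=[N+:7](/C)[O-:1]` and the alkene partner `C=CC[CH:8]=[CH2:4]`. In the dipole, O1 carries the negative charge, N7 carries the positive charge and a methyl group, and C5 carries an ethyl group. The partner has two carbon-carbon double bonds, and only one of them reacts: C8 is the substituted carbon, with the allyl group on it, and C4 is the methylene end. Two bonds form on every path, joining O1 and C5 of the dipole to the two alkene carbons. The C5-N7 double bond drops to a single bond, and C4-C8 drops to a single bond as well. The other double bond of the partner stays as drawn. Every product has a five-membered ring that holds O1, N7, C5, C4 and C8.

The fork lies in which end goes where. Drawn as `CC/[CH:5]=[N+:7](/C)[O-:1].C=CC[CH:8]=[CH2:4]>>C=CC[C@@H:8]1[O:1][N:7](C)[C@H:5](CC)[CH2:4]1`, O1-C8 forms and C5-C4 forms, which puts the oxygen on the substituted carbon. Drawn as `CC/[CH:5]=[N+:7](/C)[O-:1].C=CC[CH:8]=[CH2:4]>>C=CC[C@@H:8]1[C@@H:5](CC)[N:7](C)[O:1][CH2:4]1`, O1-C4 forms and C5-C8 forms, which puts the oxygen on the methylene end. Each of these two ways comes in an exo and an endo form, named with allyl as the reference group, and at each transition state the reacting atoms form a ring of five atoms. That gives the exo substituted carbon at oxygen path and the endo substituted carbon at oxygen path, which I call the oxygen pair and which end in `C=CC[C@H]1C[C@@H](CC)N(C)O1` and `C=CC[C@@H]1C[C@@H](CC)N(C)O1`. The endo substituted carbon at carbon path and the exo substituted carbon at carbon path make up the carbon pair and end in `C=CC[C@H]1CON(C)[C@@H]1CC` and `C=CC[C@H]1CON(C)[C@H]1CC`. For a chemist this is a matter of regiochemistry and stereochemistry at once.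

I want three answers before planning anything. How far have the new bonds come at each transition state? How high is each barrier? Does the energy of the products go along with those barriers?

For the new bonds, bond orders are Wiberg bond orders in the IAO basis, at B3LYP-D3(BJ)/def2-SVP. Start with the oxygen pair. C5-C4 stands at 40% of its change in bond order at the transition state of the exo substituted carbon at oxygen path, and O1-C8 stands at 34% of its change in bond order. C5-C4 stands at 40% of its change in bond order at the transition state of the endo substituted carbon at oxygen path, and O1-C8 stands at 34% of its change in bond order. Alongside these stand a synchronicity of 0.92 at the transition state of the exo substituted carbon at oxygen path and a synchronicity of 0.92 at the transition state of the endo substituted carbon at oxygen path.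

Now the carbon pair. C5-C8 stands at 43% of its change in bond order at the transition state of the endo substituted carbon at carbon path, and O1-C4 stands at 39% of its change in bond order. C5-C8 stands at 42% of its change in bond order at the transition state of the exo substituted carbon at carbon path, and O1-C4 stands at 38% of its change in bond order. Alongside these stand a synchronicity of 0.95 at the transition state of the endo substituted carbon at carbon path and a synchronicity of 0.96 at the transition state of the exo substituted carbon at carbon path.

Now for the heights. Unless the sentence names something else, read every energy as electronic energy at ωB97M-V/def2-TZVP on geometries from B3LYP-D3(BJ)/def2-SVP in the gas phase and every barrier as measured from the separated molecules. Set side by side, in rising order of the barrier in electronic energy above the separated molecules at ωB97M-V/def2-TZVP//B3LYP-D3(BJ)/def2-SVP in the gas phase: the exo substituted carbon at oxygen path, 13.0 kcal/mol; the endo substituted carbon at oxygen path, 15.1 kcal/mol, and the endo substituted carbon at carbon path, 15.6 kcal/mol, about the same; the exo substituted carbon at carbon path, 16.9 kcal/mol.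

Within the oxygen pair, the barrier in electronic energy above the separated molecules at ωB97M-V/def2-TZVP//B3LYP-D3(BJ)/def2-SVP in the gas phase of the endo substituted carbon at oxygen path lies 2.1 kcal/mol above that of the exo substituted carbon at oxygen path. The exo substituted carbon at oxygen path is favoured over the endo substituted carbon at oxygen path, of the paths computed. Turning to the carbon pair, the barrier in electronic energy above the separated molecules at ωB97M-V/def2-TZVP//B3LYP-D3(BJ)/def2-SVP in the gas phase of the endo substituted carbon at carbon path lies 2.6 kcal/mol above that of the exo substituted carbon at oxygen path. For the remaining path, the barrier in electronic energy above the separated molecules at ωB97M-V/def2-TZVP//B3LYP-D3(BJ)/def2-SVP in the gas phase of the exo substituted carbon at carbon path lies 3.9 kcal/mol above that of the exo substituted carbon at oxygen path. The series as a whole spans a range of 3.9 kcal/mol between the lowest and the highest value of the barrier in electronic energy above the separated molecules at ωB97M-V/def2-TZVP//B3LYP-D3(BJ)/def2-SVP in the gas phase in the series.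

Where along the path does each transition state stand? The transition state of the exo substituted carbon at oxygen path is early, and the transition state of the endo substituted carbon at oxygen path is early. The transition state of the endo substituted carbon at carbon path is central, and the transition state of the exo substituted carbon at carbon path is central. And how do the two new bonds stand against each other on that remaining path? C5-C8 and O1-C4 are about equally far along at the transition state of the exo substituted carbon at carbon path.

Now the products. In rising order of the reaction energy in electronic energy between the separate, relaxed molecules of the two sides at ωB97M-V/def2-TZVP//B3LYP-D3(BJ)/def2-SVP in the gas phase: the exo substituted carbon at oxygen path, -34.7 kcal/mol, and the endo substituted carbon at oxygen path, -33.9 kcal/mol, about the same; the endo substituted carbon at carbon path, -32.0 kcal/mol; the exo substituted carbon at carbon path, -30.8 kcal/mol. Does the reaction energy go along with the barrier here? Among the four paths, in every pair that differs in both, the lower barrier in electronic energy above the separated molecules at ωB97M-V/def2-TZVP//B3LYP-D3(BJ)/def2-SVP in the gas phase goes with the lower reaction energy between the separate, relaxed molecules of the two sides; in one further pair the barrier differs though the reaction energy does not.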